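`COC(=O)[C:4]1=[C:8](C)[CH2:7][S@:6](=O)[O:2][CH2:9]1>>COC(=O)[C:4]([C:8](C)=[CH2:7])=[CH2:9].O=[S:6]=[O:2]`

`CCO[C:4]1=[C:8](C)[CH2:7][S@:6](=O)[O:2][CH2:9]1>>CCO[C:4]([C:8](C)=[CH2:7])=[CH2:9].O=[S:6]=[O:2]`

Taken from left to right as drawn, each of the two reactions is a retro-hetero-Diels-Alder loss of sulfur dioxide from a sultine to a diene.

Same in the methoxycarbonyl member and the ethoxy member: the left-hand side is one molecule, a six-membered sultine ring running C4, C8, C7, S6, O2, C9 and back to C4, with a methyl group on C8 and a second oxygen on S6, outside the ring. The right-hand side is two molecules: sulfur dioxide, made of S6, O2 and that second oxygen, and an open-chain diene with the carbon sequence C7, C8, C4, C9. Two bonds break, C7-S6 and C9-O2, and the ring is gone. C7-C8, C4-C9 and O2-S6 are single on the left and double on the right. C8-C4 is double on the left and single on the right.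

The one change between the members is the group on C4: a methoxycarbonyl group in the methoxycarbonyl member, an ethoxy group in the ethoxy member. On the left it sits on a ring carbon, at one end of the C8-C4 double bond. On the right it sits on an inner carbon of the diene. So on both sides it stands directly on an atom whose bonds change. The two broken bonds are further off: C9-O2 starts one atom along from C4, C7-S6 two atoms along.

The same structures, optimised at B3LYP-D3(BJ)/def2-SVP, are used for both kinds of energy, and the harmonic frequencies come from that level; only the kind of energy changes; level and medium stay B3LYP-D3(BJ)/def2-SVP and the gas phase; right-hand side less left-hand side, taken between the separate, relaxed molecules of the two sides: that is either member's reaction energy; lower means more negative or less positive, and a lower member is named only where the two differ by more than 1.0 kcal/mol; free energy is meant at 298.15 K, with each molecule as an ideal gas at 1 atm; where one molecule becomes two, vibration is traded for the free motion of a further molecule, and the entropy so gained puts the reaction energy in free energy below the electronic one.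

The methoxycarbonyl member has a reaction energy of 16.9 kcal/mol in electronic energy, the ethoxy member one of 11.7 kcal/mol, so that the ethoxy member lies 5.2 kcal/mol lower.

In free energy the reaction energy of the methoxycarbonyl member is 1.3 kcal/mol and that of the ethoxy member -3.5 kcal/mol, so that the ethoxy member lies 4.8 kcal/mol lower.

On paper, the ethoxy member's reaction forwards and the methoxycarbonyl member's backwards add up to an exchange, whose energy is the ethoxy member's reaction energy less the methoxycarbonyl member's.

The step from electronic energy to free energy changes the reaction energy of the methoxycarbonyl member by -15.6 kcal/mol and that of the ethoxy member by -15.2 kcal/mol; the difference was -5.2 kcal/mol and becomes -4.8 kcal/mol: a change of 0.4 kcal/mol.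

Within the class (306 counted pairs from 266 reactions), one reaction energy shifts by 16.2 kcal/mol and a pair's difference by 0.4 kcal/mol (median sizes); in eight pairs out of ten the difference changes by 0.7 kcal/mol at most; ranking is possible in electronic energy for 159 pairs: in free energy the ranking comes out the same in 138, opposite in none, too close to call in 21; this pair was itself counted for the class.

On a further pair from this class, no correction is applied: the difference in electronic energy is taken over in free energy, and eight times out of ten that misses by 0.7 kcal/mol or less; the ranking is kept in 138 of 159 ranked pairs; one reaction energy alone shifts by 16.2 kcal/mol in the median, at least double the 0.4 kcal/mol of a difference; the counts compare one setting with the other and give no verdict on the harmonic treatment.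

In this pair the difference changes by 0.4 kcal/mol, within the rule's 0.7 kcal/mol; and the ethoxy member keeps the lower reaction energy from electronic energy to free energy.

How often such an estimate holds was counted on some computed cases of the class; for further cases it may hold less often.

Oxidised sulfur needs a larger basis than def2-SVP. With the geometries unchanged, a better level, ωB97M-V/def2-TZVP, gives electronic reaction energies of +10.6 kcal/mol for the methoxycarbonyl member and +5.2 kcal/mol for the ethoxy member. In free energy that makes -5.0 kcal/mol for the methoxycarbonyl member, which is downhill, not uphill.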